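Let us begin at the reactant end of the path, before any bond has started to change. Keep your eye on the labels in this reaction: `O=[C:7]1[CH:1]=[C:5](C(F)(F)F)[C@@H:2]1Oc1ccccc1>>O=[C:7]=[CH:1]/[C:5](C(F)(F)F)=[CH:2]/Oc1ccccc1`. As drawn, from left to right, this step is an electrocyclic ring opening of a cyclobutenone to a vinylketene.

What is on the left? The reactant is `O=[C:7]1[CH:1]=[C:5](C(F)(F)F)[C@@H:2]1Oc1ccccc1`, and its small ring has four carbon atoms. Walk around that ring with me. C7 carries the carbonyl oxygen. From C7 you step to C1, which bears one hydrogen, and C1 is doubly bonded to C5. C5 bears the trifluoromethyl group. From C5 you step to C2, which bears one hydrogen and the phenoxy group, and C2 is bonded back to C7. As drawn, C2 is the one stereocentre of the molecule.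

And on the right? The product is `O=[C:7]=[CH:1]/[C:5](=[CH:2]/Oc1ccccc1)C(F)(F)F`, and you now find those four carbons in an open chain. C7 has double bonds to both the oxygen and C1, which makes up the ketene unit. C1 keeps its hydrogen. C5 keeps the trifluoromethyl group. C2 keeps its hydrogen and the phenoxy group, and it is no longer a stereocentre.

Which bonds change between these two structures? You can read them off by comparing the drawings. C7-C2 breaks, and it is the one bond that is lost. No bond forms between atoms that were apart in the reactant. C7-C1 rises to a double bond. C5-C2 rises to a double bond. C1-C5 drops to a single bond. All four of these bonds belong to the ring of the reactant.

What stands on the atoms of the breaking bond? At one end, C7 bears the carbonyl oxygen. At the other end, C2 bears the phenoxy oxygen directly, along with its hydrogen. And next to them? The trifluoromethyl group sits on C5, which is bonded to both C1 and C2, so that group stands one atom away from C2 and on neither end of the breaking bond. The phenyl ring of the phenoxy group is drawn unchanged on both sides of the reaction.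

At B3LYP-D3(BJ)/def2-SVP in the gas phase: electronic energies, counted from the minimum at the reactant end of the path; a bond's progress is the share made of its change in Wiberg bond order between the path's two ends. The barrier comes to 21.1 kcal/mol, the reaction energy to -5.5 kcal/mol. At the saddle point C7-C2 measures 2.07 Å (bond order 0.41). At the saddle point the breaking bond has come 56% of its way; its class, 632 steps computed alike, has a median of 59%, with eight of ten from 56% to 63%: this step lies at the lower edge of that span, within a point of its end. Up to a reaction energy of -1.5 kcal/mol, their median, these steps make up the half with the lower reaction energies, with saddle points at a median of 58%; the other half at 60%: in this class the bonds have come less far at the saddle points of the steps with the lower reaction energies; this step is of the half with the lower reaction energies. Three classes, computed alike and ordered by their median reaction energies, each with that median and, behind it, the median of how far the bonds have come at its saddle points: 3,848 steps of the kind a Diels-Alder reaction: -34.9 kcal/mol, 35%; 415 steps of the kind a 1,3-dipolar cycloaddition of a nitrone to an alkene: -20.9 kcal/mol, 39%; this step's own class, 632 steps: -1.5 kcal/mol, 59%. A next step of this step's class has 4 points to allow for around the class's median: eight of ten or more of its steps keep within that; less far the lower that next step's reaction energy.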